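`[cH:4]1[cH:3][cH:2][n:7][n:1][cH:10]1.CC(C)/[CH:9]=[CH:11]/C>>CC(C)[C@H:9]1[C@H:10]2[CH:4]=[CH:3][C@H:2]([N:7]=[N:1]2)[C@@H:11]1C`

`[cH:4]1[cH:3][cH:2][n:7][n:1][cH:10]1.C/[CH:11]=[CH:9]/C>>C[C@H:11]1[C@@H:2]2[CH:3]=[CH:4][C@@H:10]([N:1]=[N:7]2)[C@@H:9]1C`

The pair shown is made of two reactions of a single class: each time, from left to right as drawn, a Diels-Alder reaction of an azine with an alkene or allene.

The single change between the two structures is the group on C9: an isopropyl group in the isopropyl member, a methyl group in the methyl member. On the left-hand side of each reaction stand two separate molecules: the same six-membered ring with its two neighbouring nitrogens, N1 and N7, and an open-chain alkene whose double bond joins C9 and C11. On the right-hand side stands one molecule, a bridged bicyclic adduct. It has two bonds that the left-hand side lacks, C2-C11 and C10-C9, the same pair in both members. No bond is lost outright. C11-C9 drops to a single bond. In the original ring, C2-N7, N1-C10, C3-C2 and C4-C10 each drop to a single bond, while N7-N1 and C4-C3 each rise to a double bond. The changed group sits directly on an atom whose bonds change, on both sides of the drawing: on the left on C9, an alkene carbon, and on the right on C9 again, now a saturated ring carbon bonded to C10 and C11.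

Lower means more negative or less positive, and a lower member is named only where the two differ by more than 1.0 kcal/mol; neither the kind of energy nor the medium changes: each number is an electronic reaction energy in the gas phase; for both members the reaction energy is taken between the separate, relaxed molecules of the two sides, right-hand side less left-hand side; at neither level is a structure relaxed again: reactants and products stand as optimised at B3LYP-D3(BJ)/def2-SVP.

The isopropyl member has a reaction energy of 3.8 kcal/mol at B3LYP/def2-SVP, the methyl member one of 1.9 kcal/mol, so that the methyl member lies 1.9 kcal/mol lower.

At B3LYP-D3(BJ)/def2-SVP, -7.6 kcal/mol is computed as the reaction energy of the isopropyl member, -7.6 kcal/mol as that of the methyl member; the two are the same to the tenth: too close to call.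

On paper, the methyl member's reaction forwards and the isopropyl member's backwards add up to an exchange, whose energy is the methyl member's reaction energy less the isopropyl member's.

Putting B3LYP-D3(BJ)/def2-SVP in place of B3LYP/def2-SVP shifts the isopropyl member's reaction energy by -11.4 kcal/mol and the methyl member's by -9.5 kcal/mol; with its sign, the difference is -1.9 kcal/mol before and 0.0 kcal/mol after the change, 1.9 kcal/mol apart.

Within the class (319 counted pairs from 277 reactions), the median sizes are 10.3 kcal/mol for the shift of a reaction energy and 1.0 kcal/mol for the change of a difference; in eight pairs out of ten the change stays at 2.0 kcal/mol or less; ranking is possible at B3LYP/def2-SVP for 261 pairs: at B3LYP-D3(BJ)/def2-SVP the ranking comes out the same in 209, opposite in 1, too close to call in 51; the pairs counted for the class include this pair.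

On a further pair from this class, estimate the difference at B3LYP-D3(BJ)/def2-SVP by the one at B3LYP/def2-SVP; eight times out of ten the two lie within 2.0 kcal/mol; the ranking is kept in 209 of 261 ranked pairs; single reaction energies are shifted at least twice as much, 10.3 kcal/mol against 1.0 kcal/mol in the median; whether either level is right in itself, these counts do not say.

Held against that rule, this pair's difference changes by 1.9 kcal/mol, within the rule's 2.0 kcal/mol; at B3LYP/def2-SVP the lower reaction energy belongs to the methyl member; at B3LYP-D3(BJ)/def2-SVP the call is too close.

How often such an estimate holds was counted on some computed cases of the class; for further cases it may hold less often.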